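The question asks which bonds change in the reaction `C[C@@:1]1(c2ccoc2)[CH2:3][C:2](=O)[O:5]1>>C[C:1](c1ccoc1)=[O:5].O=[C:2]=[CH2:3]`, and how its barrier is to be stated.

The reactant `C[C@@:1]1(c2ccoc2)[CH2:3][C:2](=O)[O:5]1` carries a methyl group and a furan ring on C1, and the furan ring is joined to C1 through its beta carbon. C1 also holds O5 and C3 and bears no hydrogen. Its four substituents are all different, and C1 is a stereocentre as drawn. C3 is a methylene carbon between C1 and C2, with two hydrogens and no further group. C2 is a carbonyl carbon: it bears a doubly bonded oxygen beside its single bonds to C3 and O5. O5 is the ring oxygen, bonded to C1 and C2.

As drawn, from left to right, this step is a [2+2] cycloreversion of a beta-lactone to a ketene and a carbonyl compound.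

C1, C3, C2 and O5 make up the four-membered ring of the reactant, and the carbonyl oxygen on C2 lies outside that ring. All four ring bonds change. Two opposite ring bonds break, C3-C1 and O5-C2, and these two bonds share no atom. The remaining pair stays as links between the same atoms: C3-C2 rises to a double bond, and C1-O5 rises to a double bond. No bond of the methyl group or of the furan ring stands among the changes.

The ring is gone and two molecules stand in its place. In `C[C:1](c1ccoc1)=[O:5]`, C1 keeps the methyl group and the furan ring and now bears O5 as a carbonyl oxygen, a methyl ketone on the furan ring. In the ketene `O=[C:2]=[CH2:3]`, C2 bears its original oxygen and a double bond to C3, and C3 keeps its two hydrogens.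

Counted from the reactant at its lowest located minimum; in this class one molecule passes through the saddle point; all at B3LYP-D3(BJ)/def2-SVP in the gas phase, the geometries and harmonic frequencies too. Vibrations keep half a quantum each even at absolute zero: the zero-point energy; its change on the way to the saddle point goes into the barrier. 45.7 kcal/mol in electronic energy, 42.9 kcal/mol with zero-point energy: a correction of -2.8 kcal/mol. 166 reactions counted for the class: a median correction of -3.0 kcal/mol, four in five between -3.5 kcal/mol and -2.6 kcal/mol. For a further reaction of the class: its electronic barrier less 3.0 kcal/mol, margin 0.5 kcal/mol: enough in at least four of five counted reactions. What the median correction gives here, 42.7 kcal/mol, misses the computed 42.9 kcal/mol by 0.2 kcal/mol: inside the margin.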